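Here is the step on the board today: `C[C:4]([CH:8]=[CH2:3])=[CH2:2].C/[N:5]=[CH:9]/c1ccncc1>>C[C:4]1=[CH:8][CH2:3][C@H:9](c2ccncc2)[N:5](C)[CH2:2]1`. Two bonds have to be made, C3-C9 and C2-N5, and you can read both off the drawing. What happens to the rest? C9-N5 drops to a single bond, C3-C8 and C4-C2 each drop to a single bond, and C8-C4 rises to a double bond. The step drawn here, read from left to right, is a hetero-Diels-Alder reaction of a diene with a heterodienophile.

The saddle point and the minima on both sides were optimised at B3LYP-D3(BJ)/def2-SVP, and every other level you meet today is a single point on those geometries. At the saddle point the reacting atoms form a ring of six atoms, and the shape is exo. What do you want to know? How high is the barrier at each level, what is the reaction energy at each, and how far does each barrier differ from the value at the geometry's own level? One convention comes before any value: energies are given in electronic energy at B3LYP-D3(BJ)/def2-SVP in the gas phase and a barrier is counted from the separated molecules, unless something else is named. For the saddle point you have just met, the calculation gives a barrier that comes to 16.4 kcal/mol above the separated molecules, in electronic energy at B3LYP-D3(BJ)/def2-SVP in the gas phase.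

Now take the single points one after another, starting with the names that begin alike. The first gives a barrier that comes to 27.6 kcal/mol above the separated molecules, in electronic energy at B3LYP/6-31G(d)//B3LYP-D3(BJ)/def2-SVP in the gas phase. The next, on the same saddle point, carries a barrier that comes to 16.7 kcal/mol above the separated molecules, in electronic energy at B3LYP-D3(BJ)/6-31G(d)//B3LYP-D3(BJ)/def2-SVP in the gas phase. Then you turn to the other family of names, where you read a barrier that comes to 19.5 kcal/mol above the separated molecules, in electronic energy at M06-2X/6-31G(d)//B3LYP-D3(BJ)/def2-SVP in the gas phase. Its second member, with the basis set changed, gives a barrier that comes to 20.5 kcal/mol above the separated molecules, in electronic energy at M06-2X/6-311+G(d,p)//B3LYP-D3(BJ)/def2-SVP in the gas phase.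

And the step as a whole, from the two starting molecules to the ring product? Begin again with the geometry's own level, which has a reaction energy that comes to -31.9 kcal/mol between the separate, relaxed molecules of the two sides, in electronic energy at B3LYP-D3(BJ)/def2-SVP in the gas phase. The first single point gives a reaction energy that comes to -21.6 kcal/mol between the separate, relaxed molecules of the two sides, in electronic energy at B3LYP/6-31G(d)//B3LYP-D3(BJ)/def2-SVP in the gas phase. Next stands a reaction energy that comes to -30.9 kcal/mol between the separate, relaxed molecules of the two sides, in electronic energy at B3LYP-D3(BJ)/6-31G(d)//B3LYP-D3(BJ)/def2-SVP in the gas phase. The third single point carries a reaction energy that comes to -37.0 kcal/mol between the separate, relaxed molecules of the two sides, in electronic energy at M06-2X/6-31G(d)//B3LYP-D3(BJ)/def2-SVP in the gas phase. Then comes a reaction energy that comes to -33.5 kcal/mol between the separate, relaxed molecules of the two sides, in electronic energy at M06-2X/6-311+G(d,p)//B3LYP-D3(BJ)/def2-SVP in the gas phase.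

How far does each barrier differ from the value at the geometry's own level? For the first single point, from B3LYP-D3(BJ)/def2-SVP to B3LYP/6-31G(d)//B3LYP-D3(BJ)/def2-SVP the barrier, counted from the separated molecules, rises by 11.2 kcal/mol; both barriers are in electronic energy in the gas phase. For the second, from B3LYP-D3(BJ)/def2-SVP to B3LYP-D3(BJ)/6-31G(d)//B3LYP-D3(BJ)/def2-SVP the barrier, counted from the separated molecules, moves by 0.3 kcal/mol: the two values count as about the same; both barriers are in electronic energy in the gas phase. For the third, from B3LYP-D3(BJ)/def2-SVP to M06-2X/6-31G(d)//B3LYP-D3(BJ)/def2-SVP the barrier, counted from the separated molecules, rises by 3.1 kcal/mol; both barriers are in electronic energy in the gas phase. And for the fourth, from B3LYP-D3(BJ)/def2-SVP to M06-2X/6-311+G(d,p)//B3LYP-D3(BJ)/def2-SVP the barrier, counted from the separated molecules, rises by 4.1 kcal/mol; both barriers are in electronic energy in the gas phase.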